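The difluoromethyl member: `FC(F)[C:4]#[N+:5][S-:7].CC(=O)O[CH:2]=[C:3](C)C>>CC(=O)O[C@H:2]1[C:4](C(F)F)=[N:5][S:7][C:3]1(C)C`

The hydrogen member: `[CH:4]#[N+:5][S-:7].CC(=O)O[CH:2]=[C:3](C)C>>CC(=O)O[C@@H:2]1[CH:4]=[N:5][S:7][C:3]1(C)C`

One class holds both reactions shown: taken from left to right as drawn, either one is a 1,3-dipolar cycloaddition of a nitrile sulfide to an alkene.

Both members have the same alkene on the left-hand side, `CC(=O)O[CH:2]=[C:3](C)C`, with an acetoxy group on C2 and two methyl groups on C3. The other molecule on that side is a nitrile sulfide, the chain C4, N5, S7, with a positive formal charge on N5 and a negative one on S7: `FC(F)[C:4]#[N+:5][S-:7]` in the difluoromethyl member, `[CH:4]#[N+:5][S-:7]` in the hydrogen member. The right-hand side of each member is a single molecule with a five-membered ring, `CC(=O)O[C@H:2]1[C:4](C(F)F)=[N:5][S:7][C:3]1(C)C` and `CC(=O)O[C@@H:2]1[CH:4]=[N:5][S:7][C:3]1(C)C` respectively, and it carries no formal charges. Two bonds form in both members: C4-C2 and S7-C3. No bond is gone altogether. C2-C3 drops to a single bond. C4-N5, drawn triple on the left-hand side, is drawn double on the right-hand side. The ring runs C2, C4, N5, S7, C3 and back to C2. The one group that is changed stands on C4, an atom whose bonds change: a difluoromethyl group in the difluoromethyl member, a hydrogen atom in the hydrogen member. It stays on C4 on the right-hand side, where C4 is a ring atom between C2 and N5.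

Structures are not part of the comparison: reactants and products are those optimised at B3LYP-D3(BJ)/def2-SVP for both levels; the four reaction energies are electronic energies, computed for the gas phase; a reaction energy is, for both members, the difference between the separate, relaxed molecules of the two sides, left-hand side subtracted from right-hand side; which member has the lower, that is the more negative, reaction energy is said only for differences above 1.0 kcal/mol.

At B3LYP/def2-SVP, -39.6 kcal/mol is computed as the reaction energy of the difluoromethyl member, -34.0 kcal/mol as that of the hydrogen member; the difluoromethyl member's reaction energy is the lower of the two, by 5.6 kcal/mol.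

At B3LYP-D3(BJ)/def2-SVP the reaction energy of the difluoromethyl member is -50.4 kcal/mol and that of the hydrogen member -43.3 kcal/mol, so that the difluoromethyl member lies 7.1 kcal/mol lower.

The difference, the hydrogen member's reaction energy less the difluoromethyl member's, is what a formal exchange would cost or give: the hydrogen member's reaction forwards together with the difluoromethyl member's backwards.

The difluoromethyl member's reaction energy shifts by -10.8 kcal/mol between B3LYP/def2-SVP and B3LYP-D3(BJ)/def2-SVP; the hydrogen member's shifts by -9.3 kcal/mol; the difference was +5.6 kcal/mol and becomes +7.1 kcal/mol: a change of 1.5 kcal/mol.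

For this class the count runs over 1,143 pairs, which draw on 638 reactions: the median shift of a reaction energy is 10.1 kcal/mol in size, the median change of a difference 0.8 kcal/mol; eight in ten differences change by 1.9 kcal/mol or less; a lower member is named at B3LYP/def2-SVP in 887 pairs; at B3LYP-D3(BJ)/def2-SVP that member stays lower in 799, gives way in 6, and the call is too close in 82; the pairs counted for the class include this pair.

Given a further pair from this class, the difference at B3LYP-D3(BJ)/def2-SVP can be put equal to the one at B3LYP/def2-SVP, a rule that is off by 1.9 kcal/mol or less eight times out of ten; of the 887 ranked pairs the ranking survives in 799; single reaction energies are shifted at least twice as much, 10.1 kcal/mol against 0.8 kcal/mol in the median; the 1.9 kcal/mol reflects how the differences scatter, not how accurate either level is.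

This pair: a change of 1.5 kcal/mol in the difference, within the 1.9 kcal/mol that covers eight pairs in ten; and the difluoromethyl member keeps the lower reaction energy from B3LYP/def2-SVP to B3LYP-D3(BJ)/def2-SVP.

How often such an estimate holds was counted on some computed cases of the class; for further cases it may hold less often.

With the geometries unchanged, a better level, ωB97M-V/def2-TZVP, gives reaction energies of -58.9 kcal/mol for the difluoromethyl member and -51.1 kcal/mol for the hydrogen member.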